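In `[CH2:8]=[CH:6]/[CH:2]=[CH:1]/C1CC1` a cyclopropyl ring sits on C1, and C8 is a bare methylene end. In `[CH2:9]=[C:3](Cl)C=O` C3 bears a chlorine and a formyl group, and C9 is a bare methylene end. The two molecules react as drawn: `C1CC1/[CH:1]=[CH:2]/[CH:6]=[CH2:8].O=C[C:3](Cl)=[CH2:9]>>O=C[C@@:3]1(Cl)[C@H:1](C2CC2)[CH:2]=[CH:6][CH2:8][CH2:9]1`. The new bonds C8-C9 and C1-C3 close a ring of six carbons; C6-C2 rises to a double bond, while C8-C6, C2-C1 and C9-C3 each drop to a single bond. As drawn, from left to right, this step is a Diels-Alder reaction. The transition state of this path is exo, with the formyl carbonyl s-cis to the reacting C9-C3 double bond.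

How high should the climb be? The forecaster reasoned that the formyl group and the chlorine on C3 would activate the alkene toward a diene with one substituent.

How much energy should the step release? The forecaster reasoned that two pi bonds exchanged for two sigma bonds would make the reaction energy negative. It expected the new quaternary carbon C3 beside C1 to moderate that figure.

What does the calculation say of the climb? Unless something else is named, barriers are counted from the separated molecules and given in electronic energy, in the gas phase, at ωB97M-V/def2-TZVP//B3LYP-D3(BJ)/def2-SVP. The calculation finds a barrier of 14.4 kcal/mol in electronic energy above the separated molecules at ωB97M-V/def2-TZVP//B3LYP-D3(BJ)/def2-SVP in the gas phase. The blind forecast of 17.5 kcal/mol for the barrier in electronic energy above the separated molecules at ωB97M-V/def2-TZVP//B3LYP-D3(BJ)/def2-SVP in the gas phase turned out 3.1 kcal/mol too high.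

What happens to that figure from one kind of energy to the next? Zero-point energy brings a barrier of 16.5 kcal/mol in electronic energy with zero-point energy above the separated molecules at ωB97M-V/def2-TZVP//B3LYP-D3(BJ)/def2-SVP in the gas phase. With enthalpy comes a barrier of 15.8 kcal/mol in enthalpy above the separated molecules at ωB97M-V/def2-TZVP//B3LYP-D3(BJ)/def2-SVP in the gas phase. Free energy opens with a barrier of 30.0 kcal/mol in free energy (harmonic, 1 atm) above the separated molecules at ωB97M-V/def2-TZVP//B3LYP-D3(BJ)/def2-SVP in the gas phase. The treatment of the low modes then gives a barrier of 30.5 kcal/mol in free energy (low modes after Grimme, 1 atm) above the separated molecules at ωB97M-V/def2-TZVP//B3LYP-D3(BJ)/def2-SVP in the gas phase.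

The standard state of a free energy for a dissolved species is a concentration of a mole per litre. The harmonic treatment on that footing gives a barrier of 28.1 kcal/mol in free energy (harmonic, 1 M) above the separated molecules at ωB97M-V/def2-TZVP//B3LYP-D3(BJ)/def2-SVP in the gas phase. The low-mode treatment on the same footing gives a barrier of 28.6 kcal/mol in free energy (low modes after Grimme, 1 M) above the separated molecules at ωB97M-V/def2-TZVP//B3LYP-D3(BJ)/def2-SVP in the gas phase.

From where is the climb counted? The two molecules can first settle into a complex, and that minimum is a starting point of its own. In electronic energy this zero gives a barrier of 17.0 kcal/mol in electronic energy above the complex of the two partners at ωB97M-V/def2-TZVP//B3LYP-D3(BJ)/def2-SVP in the gas phase. In free energy it gives a barrier of 19.7 kcal/mol in free energy (low modes after Grimme, 1 M) above the complex of the two partners at ωB97M-V/def2-TZVP//B3LYP-D3(BJ)/def2-SVP in the gas phase.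

How far apart do the two zeros lie at the geometry stage? Counted from the complex of the two partners the barrier in electronic energy at B3LYP-D3(BJ)/def2-SVP in the gas phase is 5.5 kcal/mol higher than counted from the separated molecules. Keep basis-set superposition in mind: with a double-zeta basis, partners that sit close use each other's basis functions, so the complex and the saddle point both come out a few kcal/mol too low relative to the separated molecules.

Where does the step lead? The two sides differ by a -46.5 kcal/mol reaction energy in electronic energy between the separate, relaxed molecules of the two sides at ωB97M-V/def2-TZVP//B3LYP-D3(BJ)/def2-SVP in the gas phase. The blind forecast of -38.0 kcal/mol for the reaction energy in electronic energy between the separate, relaxed molecules of the two sides at ωB97M-V/def2-TZVP//B3LYP-D3(BJ)/def2-SVP in the gas phase turned out 8.5 kcal/mol too high. The path has a -43.8 kcal/mol reaction energy in electronic energy between the minima at the two ends of the path at ωB97M-V/def2-TZVP//B3LYP-D3(BJ)/def2-SVP in the gas phase. The same path also has a -39.3 kcal/mol reaction energy in electronic energy between the minima at the two ends of the path at B3LYP-D3(BJ)/def2-SVP in the gas phase.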